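`C/C=[N+:8](/N)[C:3](=[CH2:6])[CH2-:1]`

On the nitrogen side of the reacting bond, N8 carries an amino group and a double bond to an ethylidene carbon, which bears a methyl group and one hydrogen; on the carbon side, C3 carries a methylene end, C6, by a double bond and a second methylene group, C1, by a single bond. The reaction as drawn is `C/C=[N+:8](/N)[C:3](=[CH2:6])[CH2-:1]>>[CH2:6]=[C:3]=[CH2:1].C/C=[N:8]/N`. In this step, as in every member of its class, a carbon-nitrogen bond breaks and a carbon-carbon single bond becomes a double bond; the members are steps that start from one molecule, all from a public data set and recomputed here. Of a structure only the changing bonds, and which of them have an atom in common, decide on membership; 10 non-hydrogen atoms is the largest member's size. The reactant is one neutral molecule drawn with two formal charges: plus on N8, which has three neighbours, and minus on C1, which carries two hydrogens. C6 also carries two hydrogens, and C3 carries none. N8-C3 breaks; this single bond is the sole link between the two parts of the reactant, which separate as two neutral molecules. C1-C3 rises to a double bond. The hydrocarbon product is allene, a chain of three carbons in which C3 has double bonds to both C1 and C6, and C1 is formally neutral. The other product is the hydrazone of acetaldehyde, in which N8 is formally neutral and has two neighbours, the ethylidene carbon and the amino nitrogen. Both barriers are electronic energies in the gas phase, counted from the minimum at the reactant end of the path, on geometries from B3LYP-D3(BJ)/def2-SVP. From M06-2X/def2-TZVP to ωB97M-V/def2-TZVP this step's barrier goes from 3.8 kcal/mol to 3.4 kcal/mol: by -0.4 kcal/mol. Its class, 87 steps computed alike, has a median of -0.9 kcal/mol for that change, with eight of ten from -1.5 kcal/mol to -0.3 kcal/mol: this step lies inside that span. The barrier at ωB97M-V/def2-TZVP of a next step computed alike is estimated by its barrier at M06-2X/def2-TZVP with the class's median added, give or take 0.6 kcal/mol: of the steps counted, eight of ten or more bear that out. Taken as it is, this step's barrier at M06-2X/def2-TZVP misses the one at ωB97M-V/def2-TZVP by 0.4 kcal/mol; adding the median gives 2.9 kcal/mol and leaves 0.5 kcal/mol: within the allowance; for this one step adding the median widens the miss. The 87 steps counted include this step.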